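Notes on one radical step: `c12OC(=O)[C:3]([C@H](CCCC)c1c(OC)cc(OC)c2)=[CH2:8].C[CH:9]C>>c1c(c2c(OC(=O)[C:3]([C@@H]2CCCC)[CH2:8][CH:9](C)C)cc1OC)OC`.

What the drawing gives: C8 is a bare methylene end, with two hydrogens on it and a double bond to C3. C3 is a ring carbon. One of its neighbours is the ring carbonyl carbon, and the other is the ring carbon that bears the butyl group. C9 is the central carbon of the isopropyl radical, with two methyl groups on it.

The change drawn is an attack of a carbon radical at the methylene carbon of an alkene that bears a carbonyl group.

One new bond forms, C8-C9, and C8-C3 drops to a single bond. In the product the unpaired electron sits on C3.

The forecaster argued that the isopropyl radical would donate into a low-lying acceptor orbital of the unsaturated ring ester. The ring should hold the alkene and carbonyl in conjugation, with no twisting needed. Attack at C8 should be easy because that carbon carries only hydrogens. The forecaster also thought that dispersion would bind the radical to the large substrate, and that this binding would be partly lost at the saddle point. The barrier should then be small, with that lost binding on top of it. The radical on C3 should be delocalised into the ester group, so the step should release much energy. The saddle point should then be early, with the forming bond long.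

Now the geometry. In the reactant the alkene shows C8-C3 measuring 1.33 Å in the path's first minimum. The saddle point has C8-C9 at 2.35 Å in the transition state and a C8-C3 distance of 1.35 Å in the transition structure. The guess of 2.33 Å for C8-C9 is 0.02 Å shorter than the calculated value. The product has C8-C9 at 1.55 Å at the path's product end and a C8-C3 distance of 1.49 Å at the path's product end.

Next, the energy. Energies are gas-phase electronic energy, measured from the two partners' complex. The coordinates and energies were produced by a neural network potential, OrbMol v2. For this step the calculation returns a barrier that comes to 3.0 kcal/mol. The blind guess of 6.0 kcal/mol for the barrier lies 3.0 kcal/mol over the calculated value. Last comes a reaction energy that comes to -30.2 kcal/mol from the first minimum to the last. Only one starting conformer and arrangement of the partners was followed. The potential approximates ωB97M-V with def2-TZVPD.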